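In `C1C[C:8](=[CH2:5])[C:3]1=[CH2:6].CC(=O)[C:9]#[C:2]C(F)(F)F>>CC(=O)[C:9]1=[C:2](C(F)(F)F)[CH2:5][C:8]2=[C:3](CC2)[CH2:6]1`, the alkyne carbon C9 carries an acetyl group and the alkyne carbon C2 a trifluoromethyl group. The methylene end C5 stands on C8 and the methylene end C6 on C3, and C8 and C3 are neighbours in a four-membered ring. Two new bonds form: C6-C9 and C5-C2. The product `CC(=O)[C:9]1=[C:2](C(F)(F)F)[CH2:5][C:8]2=[C:3](CC2)[CH2:6]1` holds a six-membered ring fused to the four-membered ring. C3-C8 rises to a double bond, C6-C3 drops to a single bond and C8-C5 drops to a single bond. C9-C2 is drawn triple on the left and double on the right.

The step drawn here, read from left to right, is a Diels-Alder reaction with an alkyne as the dienophile. Turning an acyl group about its bond to the alkyne carbon can give more than one saddle point, and only one of them is given here, so its barrier is not shown to be the lowest; in a check of twelve reactions of ester and ketone alkynes (b3lyp-d3bj with def2-svp, three starts each, one group turned) two or three were found, the next about as high as the lowest on ten.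

The forecaster reasoned that the four-membered ring should keep the methylene ends in the needed arrangement and spare any conformational penalty. It reasoned that the acetyl and trifluoromethyl groups should lower the energy of the empty orbital of the alkyne. Alkynes were thought to be somewhat less reactive than matching alkenes, but the forecaster judged that this pair of groups should compensate. A barrier lowered by the activation of both partners would be the result. The forecaster argued that turning two pi bonds into two single bonds should give a negative reaction energy beyond that of a typical cycloaddition of an alkyne.

From here on, the level is ωB97M-V/def2-TZVP//B3LYP-D3(BJ)/def2-SVP in the gas phase, the energies are given in electronic energy and a barrier is counted from the separated molecules, unless something else is named. The calculation gives a barrier that comes to 12.4 kcal/mol above the separated molecules, in electronic energy at ωB97M-V/def2-TZVP//B3LYP-D3(BJ)/def2-SVP in the gas phase. The blind forecast of 14.0 kcal/mol for the barrier in electronic energy above the separated molecules at ωB97M-V/def2-TZVP//B3LYP-D3(BJ)/def2-SVP in the gas phase lies 1.6 kcal/mol over the calculated value and counts as a hit.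

The first correction leads to a barrier that comes to 13.7 kcal/mol above the separated molecules, in electronic energy with zero-point energy at ωB97M-V/def2-TZVP//B3LYP-D3(BJ)/def2-SVP in the gas phase. The next stop is a barrier that comes to 13.2 kcal/mol above the separated molecules, in enthalpy at ωB97M-V/def2-TZVP//B3LYP-D3(BJ)/def2-SVP in the gas phase. The free energy of activation is the difference in Gibbs free energy between the saddle point and the separated molecules, at a given temperature and standard state. The free-energy scale then opens with a barrier that comes to 27.7 kcal/mol above the separated molecules, in free energy (harmonic, 1 atm) at ωB97M-V/def2-TZVP//B3LYP-D3(BJ)/def2-SVP in the gas phase. Beside it stands a barrier that comes to 27.8 kcal/mol above the separated molecules, in free energy (low modes after Grimme, 1 atm) at ωB97M-V/def2-TZVP//B3LYP-D3(BJ)/def2-SVP in the gas phase. A change of standard state brings a barrier that comes to 25.8 kcal/mol above the separated molecules, in free energy (harmonic, 1 M) at ωB97M-V/def2-TZVP//B3LYP-D3(BJ)/def2-SVP in the gas phase. The series closes with a barrier that comes to 25.9 kcal/mol above the separated molecules, in free energy (low modes after Grimme, 1 M) at ωB97M-V/def2-TZVP//B3LYP-D3(BJ)/def2-SVP in the gas phase.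

The level of theory is a separate choice. On the geometries optimised at B3LYP-D3(BJ)/def2-SVP, the saddle point's and those of the minima on both sides, the barrier in electronic energy above the separated molecules in the gas phase comes to 5.5 kcal/mol at B3LYP-D3(BJ)/def2-SVP, 8.7 kcal/mol at B3LYP-D3(BJ)/def2-TZVP, 9.4 kcal/mol at M06-2X/6-311+G(d,p), 9.1 kcal/mol at M06-2X/6-31G(d) and 12.4 kcal/mol at ωB97M-V/def2-TZVP. Three comparisons start from the level of the geometry itself. In the first, from B3LYP-D3(BJ)/def2-SVP to B3LYP-D3(BJ)/def2-TZVP//B3LYP-D3(BJ)/def2-SVP the barrier, counted from the separated molecules, rises by 3.2 kcal/mol; both barriers are in electronic energy in the gas phase. In the second comparison, from B3LYP-D3(BJ)/def2-SVP to M06-2X/6-311+G(d,p)//B3LYP-D3(BJ)/def2-SVP the barrier, counted from the separated molecules, rises by 3.9 kcal/mol; both barriers are in electronic energy in the gas phase. In the third comparison, from B3LYP-D3(BJ)/def2-SVP to M06-2X/6-31G(d)//B3LYP-D3(BJ)/def2-SVP the barrier, counted from the separated molecules, rises by 3.6 kcal/mol; both barriers are in electronic energy in the gas phase.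

Solvent comes last. The barrier, counted from the separated molecules, moves by 0.6 kcal/mol on the way from the gas phase into a conductor-like polarizable continuum model of acetonitrile, at B3LYP-D3(BJ)/def2-SVP, in electronic energy: the two values count as about the same. With the second model of that solvent, the barrier, counted from the separated molecules, moves by 0.5 kcal/mol on the way from the gas phase into the SMD (solvation model based on density) continuum model of acetonitrile, at B3LYP-D3(BJ)/def2-SVP, in electronic energy: the two values count as about the same. The barrier, counted from the separated molecules, moves by 0.3 kcal/mol on the way from the gas phase into a conductor-like polarizable continuum model of toluene, at B3LYP-D3(BJ)/def2-SVP, in electronic energy: the two values count as about the same. In the second model of that solvent, the barrier, counted from the separated molecules, moves by 0.1 kcal/mol on the way from the gas phase into the SMD (solvation model based on density) continuum model of toluene, at B3LYP-D3(BJ)/def2-SVP, in electronic energy: the two values count as about the same.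

What remains is where the step leads. The step has a -61.6 kcal/mol reaction energy between the minima at the two ends of the path, in electronic energy at ωB97M-V/def2-TZVP//B3LYP-D3(BJ)/def2-SVP in the gas phase. It also shows a -59.2 kcal/mol reaction energy between the minima at the two ends of the path, in electronic energy at B3LYP-D3(BJ)/def2-SVP in the gas phase. The step further shows a -68.1 kcal/mol reaction energy between the separate, relaxed molecules of the two sides, in electronic energy at ωB97M-V/def2-TZVP//B3LYP-D3(BJ)/def2-SVP in the gas phase. The blind forecast of -62.0 kcal/mol for the reaction energy in electronic energy between the separate, relaxed molecules of the two sides at ωB97M-V/def2-TZVP//B3LYP-D3(BJ)/def2-SVP in the gas phase lies 6.1 kcal/mol over the calculated value.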